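A: `[H]/N=[C:14](\[CH:10]=[CH2:1])[CH:12](ON)[CH3:5]>>N=[C:14]=[CH:10][CH3:1].NO[CH:12]=[CH2:5]` is the first reaction and `N#[C:2][CH2:13][C@H:9](N)[OH:6]>>N[CH:9]=[CH2:13].N#[C:2][OH:6]` is the second reaction. Which has the higher barrier, the fragmentation that hands a hydrogen from one carbon to another or the fragmentation that hands a hydroxyl group to a cyano carbon, and is the order in electronic energy also the order in free energy?

B: Start with the groups on C14.

A: C14 is the carbon of an imine whose nitrogen carries one hydrogen. It holds two carbon substituents. One is a vinyl group, C10 joined by a double bond to the terminal methylene C1. The other is C12, a saturated carbon with one hydrogen, an aminooxy group bound through its oxygen, and the methyl carbon C5. H5 is one of the three hydrogens on C5.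

B: Take H5 from C5 to C1.

A: C5-H5 breaks and C1-H5 forms. The methylene end of the vinyl group is a methyl group afterwards. C14-C12 breaks, and the molecule parts there into two. C10-C1 drops to a single bond, C10-C14 rises to a double bond, and C12-C5 rises to a double bond. The reacting atoms C1, C10, C14, C12, C5 and H5 form a ring of six at the saddle point.

B: Name the two fragments by their groups.

A: `N=[C:14]=[CH:10][CH3:1]` keeps the imine nitrogen; C14 now stands between two double bonds, one to nitrogen and one to C10, and C1 is a methyl carbon. `NO[CH:12]=[CH2:5]` keeps the aminooxy group, whose oxygen is bound to a vinyl group made of C12 and C5. One bond forms and two bonds break, and one of each kind ends at H5.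

B: Then the cyano group on C13.

A: `N#[C:2][CH2:13][C@H:9](N)[OH:6]` is a chain of three carbons. C2 is the cyano carbon, C13 a methylene group, and C9 a carbon with one hydrogen, an amino group and the hydroxyl group of O6. O6-C2 forms, C13-C2 breaks and C9-O6 breaks, and C9-C13 rises to a double bond. O6 keeps its own hydrogen throughout. The reacting atoms O6, C2, C13 and C9 form a ring of four at the saddle point.

B: The fragments around C9 and around C2, please.

A: `N[CH:9]=[CH2:13]` is a vinyl group with the amino group on C9. `N#[C:2][OH:6]` is the cyano group with the hydroxyl oxygen O6 on C2 where C13 stood. Again one bond forms and two bonds break; the atoms at their ends are carbon and oxygen.

B: Set the vinyl products side by side.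

A: Both reactants are open chains with a multiple bond between carbon and nitrogen, and both give a vinyl compound: the new carbon-carbon double bond bears an aminooxy group in the first reaction and an amino group in the second reaction. In both, a carbon-carbon bond next to the nitrogen-bearing carbon is cut. The travelling group is a lone hydrogen atom in the first reaction and a whole hydroxyl group in the second reaction. The first reaction changes three further bonds between single and double, the second reaction one. The reactant with the aminooxy group has ten bonds to hydrogen: one on the imine nitrogen, three on the vinyl group, one on C12, two on the amino end of the aminooxy group and three on C5. The cyano compound has six: two on C13, one on C9, two on the amino group and one on O6. On the hydrogen and on the count of molecules, one or more of the bonds that form or break in the first reaction end at a hydrogen atom, in the second reaction none does; both start from one molecule and end as more than one.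

B: Now the ring of six with its hydrogen, then the ring of four with its hydroxyl group.

A: The level is ωB97M-V/def2-TZVP on geometries from B3LYP-D3(BJ)/def2-SVP in the gas phase throughout; each barrier is counted from the minimum at the reactant end of the path. A frequency calculation at B3LYP-D3(BJ)/def2-SVP gives the zero-point and thermal terms; the temperature is 298.15 K. For the first reaction, in kcal/mol: 70.9 in electronic energy, 65.7 with zero-point energy, 65.6 as an enthalpy, 66.2 as a free energy (harmonic, 1 atm), 66.0 as a free energy (low modes after Grimme, 1 M). The barrier of the second reaction, kind by kind, in kcal/mol: 69.4 (electronic energy), 67.1 (with zero-point energy), 67.0 (enthalpy), 67.3 (free energy, harmonic, 1 atm), 67.5 (free energy, low modes after Grimme, 1 M). A move of the standard state from 1 atm to 1 M changes neither free-energy barrier: one species goes in and one saddle point comes out in each reaction. The low modes' treatment after Grimme moves the first reaction's barrier by about -0.2 and the second's by about +0.1 kcal/mol in the last step, apart from the standard state.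

B: Back to the hydrogen transfer against the hydroxyl transfer.

A: Between the hydrogen transfer and the hydroxyl transfer, in electronic energy the first reaction's barrier is the higher by 1.5 kcal/mol; in free energy (low modes after Grimme, 1 M) the second reaction's is, by 1.5 kcal/mol: the order has turned round.

B: Place the carbon-to-carbon move of H5 among its kin.

A: The first reaction's zero-point step, -5.2 kcal/mol, lies at the first tenth of the 830 reactions from one molecule, where a hydrogen goes from carbon to carbon: median -3.7, first and last tenth -5.2 and -2.7 kcal/mol. Among the 2,894 reactions from one molecule with no hydrogen among the atoms whose bonds form or break, whose changing bonds close a ring of four, the zero-point step has a median of -1.9 and its first and last tenth at -3.3 and -0.8 kcal/mol: the second reaction's, -2.3 kcal/mol, lies between these two tenths. Side by side, zero-point energy shifts the first reaction's barrier by -5.2 and the second reaction's by -2.3 kcal/mol; 2.9 kcal/mol lies between the two steps, and the lower one is the first reaction's. Counted over the bonds to hydrogen, above 2,500 cm-1 the first reaction has ten modes in the reactant and nine at the saddle point, the second six and six; in both the first count equals the number of bonds to hydrogen atoms. C5-H5 is the bond to hydrogen that breaks, and of the two zero-point steps the modes above 2,500 cm-1 give -4.4 in the first reaction and +0.4 kcal/mol in the second, 4.8 kcal/mol apart, the lower in the first reaction; all other modes together give -0.8 in the first and -2.7 kcal/mol in the second.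

B: H5 once again.

A: The zero-point step is the lower where a hydrogen is among the atoms whose bonds form or break, as in 78 of 100 pairs of this kind. The modes above 2,500 cm-1 are the stretches of the bonds to hydrogen; in the first reaction the one such bond that breaks has no stretch of that kind at the saddle point: it has become the motion over the barrier, which carries no zero-point energy: so the first reaction's barrier with zero-point energy falls.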